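`CO[C:9]([O:6][CH2:7][C:8](C)=[CH2:4])=[S:1]>>CO[C:9](=[O:6])[S:1][CH2:4][C:8](C)=[CH2:7]`

`CO[C:9]([O:6][CH2:7][C:8](c1ccccc1)=[CH2:4])=[S:1]>>CO[C:9](=[O:6])[S:1][CH2:4][C:8](c1ccccc1)=[CH2:7]`

Taken from left to right as drawn, the one reaction is a [3,3] rearrangement of an O-allylic thiono compound to the S-allylic thiolo compound, drawn as one step and so is the other.

One group separates the two structures: the methyl member carries a methyl group on C8, and the phenyl member carries a phenyl ring there, bonded through one of its six ring carbons. On the left-hand side of each reaction stands the thiono compound, in which O6 links C9 to the allyl unit C7, C8, C4, with C4 as the terminal methylene carbon. On the right-hand side stands the thiolo compound, in which S1 links C9 to the same three carbons, with C7 as the terminal methylene carbon. In both members the right-hand side has the new bond S1-C4, and O6-C7 is lost. S1-C9 drops to a single bond, C9-O6 rises to a double bond, C8-C4 drops to a single bond, and C7-C8 rises to a double bond. The changed group sits on C8 on both sides of each reaction, directly on an atom whose bonds to C4 and C7 change. S1, O6 and C9 lie further off from that group.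

Reactants and products keep the structures optimised at B3LYP-D3(BJ)/def2-SVP, at whichever level their energy is computed; either member's reaction energy is a difference between the reactant and the product, each at its lowest located minimum: right-hand side less left-hand side; what is compared throughout is the electronic reaction energy in the gas phase; lower means more negative or less positive, and a lower member is named only where the two differ by more than 1.0 kcal/mol.

At B3LYP/def2-SVP, -13.2 kcal/mol is computed as the reaction energy of the methyl member, -14.5 kcal/mol as that of the phenyl member, so that the phenyl member lies 1.3 kcal/mol lower.

Taken at B3LYP-D3(BJ)/def2-SVP, the reaction energy is -14.5 kcal/mol in the methyl member's case and -15.0 kcal/mol in the phenyl member's; with a difference of 0.5 kcal/mol no lower member is named.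

The phenyl member's reaction energy less the methyl member's equals the energy of an exchange on paper, in which the phenyl member's reaction runs forwards and the methyl member's backwards.

The shifts from B3LYP/def2-SVP to B3LYP-D3(BJ)/def2-SVP are -1.3 kcal/mol (the methyl member) and -0.5 kcal/mol (the phenyl member); the difference was -1.3 kcal/mol and becomes -0.5 kcal/mol: a change of 0.8 kcal/mol.

The count for this class covers 143 pairs built from 121 reactions: a pair's difference changes by a median of 1.1 kcal/mol, against 1.0 kcal/mol for a reaction energy alone, both as sizes; in eight pairs out of ten the change is 2.0 kcal/mol or less; 73 pairs can be ranked at B3LYP/def2-SVP, and at B3LYP-D3(BJ)/def2-SVP the ranking is unchanged in 40, reversed in 3 and lost, as too close, in 30; this pair is part of that count.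

For a pair of the class that was not counted, carry the difference at B3LYP/def2-SVP over unchanged; eight times out of ten the difference at B3LYP-D3(BJ)/def2-SVP lies within 2.0 kcal/mol of that; the ranking is kept in 40 of 73 ranked pairs; in this class one reaction energy alone shifts no more than a difference changes: 1.0 kcal/mol against 1.1 kcal/mol in the median; agreement between the two settings is counted; the accuracy of either level is a separate matter.

The rule, applied to this pair, misses by 0.8 kcal/mol, within the 2.0 kcal/mol allowed; the phenyl member lies lower at B3LYP/def2-SVP, while at B3LYP-D3(BJ)/def2-SVP no lower member can be named.

How often such an estimate holds was counted on some computed cases of the class; for further cases it may hold less often.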